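Two bonds have to be made in `C/[N+:9]([CH2-:7])=[CH:2]/C.C/[CH:4]=[CH:6]/CC#N>>C[N:9]1[CH2:7][C@H:4](C)[C@@H:6](CC#N)[C@H:2]1C`: C2-C6 and C7-C4. Both join a carbon of the ylide to a carbon of the alkene. No bond is drawn as breaking, yet two drawn double bonds change: C2-N9 and C6-C4 each drop to a single bond. As drawn, from left to right, this step is a 1,3-dipolar cycloaddition of an azomethine ylide to an alkene.

In the ylide, N9 carries the formal positive charge and C7, a methylene end, the formal negative charge. N9 and C2 each bear a methyl group. In the alkene, C4 bears a methyl group and C6 a cyanomethyl group. The new bonds therefore link C2 to the carbon with the cyanomethyl group and C7 to the carbon with the methyl group. Going round the drawn ring of the product, N9 is bonded to C2, C2 to C6, C6 to C4, C4 to C7 and C7 back to N9. Each of C2, C6 and C4 keeps its substituent, and N9 keeps its methyl group. The path in the calculation passes through the endo transition state, with methyl as the reference group.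

Energies and bond orders now come into play. Unless the sentence names something else, read every energy as electronic energy at B3LYP-D3(BJ)/def2-SVP in the gas phase and every barrier as measured from the complex of the two partners. By bond order is meant the Wiberg bond order in the IAO basis, by charge the IAO charge.

The atoms to look at are C2 and C6 on one side and C7 and C4 on the other. 26% of the way along the stretch of the path in which the bonds change, the electronic energy at B3LYP-D3(BJ)/def2-SVP in the gas phase lies 5.3 kcal/mol above the complex of the two partners; C2-C6 measures 2.70 Å (bond order 0.13), C7-C4 measures 2.63 Å (0.15).

Where does the transition state lie? The transition state is reached at 41% of the stretch of the path in which the bonds change. How high is the barrier at that point? The calculation gives a barrier that comes to 6.5 kcal/mol in electronic energy above the complex of the two partners at B3LYP-D3(BJ)/def2-SVP in the gas phase. The same transition state has a barrier that comes to 9.1 kcal/mol in electronic energy above the complex of the two partners at ωB97M-V/def2-TZVP//B3LYP-D3(BJ)/def2-SVP in the gas phase.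

How far have the bond changes come there? Judged by how far the bond changes have come at the transition state, 26% on average (under 40% early, over 60% late), the transition state is early; the per cent of the stretch says where it lies on the way, which is another measure. Along the path the bonds change in one stage.

What lengths and bond orders do C2-C6 and C7-C4 have beyond the transition state, and at what energy? 76% of the way along the stretch of the path in which the bonds change, the electronic energy at B3LYP-D3(BJ)/def2-SVP in the gas phase lies 13.4 kcal/mol below the complex of the two partners; C2-C6 measures 2.10 Å (bond order 0.70), C7-C4 measures 1.91 Å (0.79).

At 76% of that stretch the path is not yet at its end: the energy there lies 42.5 kcal/mol above the minimum at the product end of the path. The calculation finds a reaction energy that comes to -55.9 kcal/mol in electronic energy between the minima at the two ends of the path at B3LYP-D3(BJ)/def2-SVP in the gas phase.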